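`N#CC[C@H:6]([F:9])[CH2:4][SiH3:8]`

What sits on the reacting atoms, as you read them off the drawing? Fluorine F9 stands on C6, and the silyl group, with Si8 at its centre, stands on the neighbouring carbon C4, in `N#CC[C@H:6]([F:9])[CH2:4][SiH3:8]>>N#CC[CH:6]=[CH2:4].[F:9][SiH3:8]`. As drawn, from left to right, this step is a four-centre beta-elimination of a 2-substituted ethylsilane. C6 also carries one hydrogen and a cyanomethyl arm, and it is a stereocentre as drawn; C4 is a methylene carbon, and Si8 carries three hydrogens. Which bonds change? Two bonds break, Si8-C4 and C6-F9, and the new Si8-F9 bond forms. C4-C6 rises to a double bond. What do you have at the end? An alkene with C4 as its methylene end, and a separate small molecule in which Si8 now bears F9. Electronic energies in the gas phase, barriers from the reactant at its lowest located minimum; both levels on geometries from B3LYP-D3(BJ)/def2-SVP. From B3LYP-D3(BJ)/def2-SVP to B3LYP-D3(BJ)/def2-TZVP this step's barrier goes from 37.3 kcal/mol to 33.6 kcal/mol: by -3.7 kcal/mol. In its class, 114 steps computed alike, the same change comes to -2.5 kcal/mol in the median and to between -4.6 kcal/mol and -1.9 kcal/mol in eight of ten: this step lies inside that span. Take the barrier at B3LYP-D3(BJ)/def2-SVP of a next step computed alike and add the median of its class; the barrier at B3LYP-D3(BJ)/def2-TZVP should lie within 2.1 kcal/mol of that: eight of ten or more of the counted steps lay inside. This step's own barriers, 37.3 kcal/mol at B3LYP-D3(BJ)/def2-SVP and 33.6 kcal/mol at B3LYP-D3(BJ)/def2-TZVP, differ by 3.7 kcal/mol; with the median added the sum reads 34.8 kcal/mol and misses by 1.2 kcal/mol: within the allowance. The 114 steps counted do not include this step.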